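`[CH:4]#[N+:2][CH2-:3].CN(C)[CH:5]=[CH2:1]`

The bonds C4-C1 and C3-C5 have to be made in `[CH:4]#[N+:2][CH2-:3].CN(C)[CH:5]=[CH2:1]>>CN(C)[C@@H:5]1[CH2:3][N:2]=[CH:4][CH2:1]1`, C1-C5 drops to a single bond, and the drawing has no bond that breaks outright.

The step drawn here, read from left to right, is a 1,3-dipolar cycloaddition of a nitrile ylide to an alkene.

What does the ylide bring? In `[CH:4]#[N+:2][CH2-:3]` three heavy atoms stand in a chain: C4, N2 and C3. C4 bears one hydrogen and is joined to N2 by a triple bond. N2 carries a formal positive charge and has a single bond to C3, a methylene end with a formal negative charge. The two ends of this chain, C4 and C3, are the atoms that receive new bonds.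

What does the alkene bring? In `CN(C)[CH:5]=[CH2:1]` C5 and C1 share the double bond. C1 is a methylene end with two hydrogens. C5 bears one hydrogen and the nitrogen of a dimethylamino group, and that nitrogen and its two methyl groups stand outside every bond change.

Which end is joined to which? As drawn, C4, the end of the ylide with one hydrogen, is joined to C1, the methylene end of the alkene. C3, the methylene end of the ylide, is joined to C5, the carbon with the dimethylamino group.

What is new in the product? The product `CN(C)[C@H:5]1[CH2:1][CH:4]=[N:2][CH2:3]1` has a five-membered ring of four carbons and one nitrogen, closed by the two new bonds. C5 now bears the dimethylamino group and one hydrogen, and is drawn as a stereocentre. C1 and C3 are ring methylene groups. C4 bears its one hydrogen and a double bond to N2, and N2 and C3 carry no formal charge.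

Both barriers count from the separated molecules, at B3LYP-D3(BJ)/def2-SVP in the gas phase, with geometries and harmonic frequencies of that level; in this class two molecules meet at the saddle point. Added here is the change in zero-point energy, the energy that a molecule's vibrations keep even at absolute zero. The barrier goes from 6.0 kcal/mol in electronic energy to 7.3 kcal/mol with zero-point energy: by +1.3 kcal/mol. Over 104 counted reactions of the class: a median of +1.4 kcal/mol, +1.0 kcal/mol to +1.6 kcal/mol for four in five. A margin of 0.4 kcal/mol around the electronic barrier plus 1.4 kcal/mol took in at least four in five of these reactions: keep it for a further reaction. Here: 7.4 kcal/mol by the sum, 7.3 kcal/mol by the calculation: 0.1 kcal/mol apart, inside the margin.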